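`N#Cc1ccc([N:7]=[N+:1]=[N-:5])cc1.C/[CH:4]=[CH:9]\[N+](=O)[O-]`

A ring of five atoms carries the bond changes in this addition: on both paths described below, the reacting atoms N7, N1, N5, C4 and C9 form that ring at the transition state. The two molecules that supply these atoms are the aryl azide `N#Cc1ccc([N:7]=[N+:1]=[N-:5])cc1` and the nitroalkene `C/[CH:4]=[CH:9]\[N+](=O)[O-]`. In the azide chain, N7 carries the cyanophenyl ring, N1 is the central nitrogen and N5 is the terminal one. In the alkene, C4 carries the methyl group and C9 carries the nitro group. The azide chain has two ends and the alkene has two carbons, so the ends can pair in two ways.

The nitro-bearing carbon at substituted nitrogen path is drawn as `N#Cc1ccc([N:7]=[N+:1]=[N-:5])cc1.C/[CH:4]=[CH:9]\[N+](=O)[O-]>>C[C@H:4]1[N:5]=[N:1][N:7](c2ccc(C#N)cc2)[C@H:9]1[N+](=O)[O-]`, and there N7-C9 and N5-C4 form. The nitro-bearing carbon at terminal nitrogen path is drawn as `N#Cc1ccc([N:7]=[N+:1]=[N-:5])cc1.C/[CH:4]=[CH:9]\[N+](=O)[O-]>>C[C@H:4]1[N:7](c2ccc(C#N)cc2)[N:1]=[N:5][C@H:9]1[N+](=O)[O-]`, and there N7-C4 and N5-C9 form. Two new bonds form on each path, and no bond is drawn as breaking outright: N7-N1 drops to a single bond, and so does C9-C4. Each product is a five-membered ring with three nitrogens in a row. In one product, C9 with its nitro group is bonded to N7, and C4 with its methyl group is bonded to N5; in the other product these neighbours are swapped. The cyano, nitro and methyl groups all stay outside the ring.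

The fork leaves several questions open. How far have the new bonds come at each transition state? How high is each barrier, and do the two barriers stand apart? What distinguishes the two transition states, and how do the two products compare in energy?

The bonds come first. Bond orders are Wiberg bond orders in the IAO basis, at B3LYP-D3(BJ)/def2-SVP. Taking the forming bonds of the substituted nitrogen route in turn, N7-C9 has covered 31% of the way to its product bond order at the transition state of the nitro-bearing carbon at substituted nitrogen path, while N5-C4 has covered 46% of the way to its product bond order. For the competing pair of bonds, N7-C4 has covered 37% of the way to its product bond order at the transition state of the nitro-bearing carbon at terminal nitrogen path, and N5-C9 has covered 36% of the way to its product bond order.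

From the saddle points the question turns to height. Here the level is ωB97M-V/def2-TZVP//B3LYP-D3(BJ)/def2-SVP in the gas phase, energies are told in electronic energy and a barrier is measured from the separated molecules, save where something else is named. Each path has its own barrier, and the barrier in electronic energy above the separated molecules at ωB97M-V/def2-TZVP//B3LYP-D3(BJ)/def2-SVP in the gas phase on the nitro-bearing carbon at substituted nitrogen path, 18.9 kcal/mol, and that on the nitro-bearing carbon at terminal nitrogen path, 18.2 kcal/mol, are about the same. The barrier in electronic energy above the separated molecules at ωB97M-V/def2-TZVP//B3LYP-D3(BJ)/def2-SVP in the gas phase of the nitro-bearing carbon at terminal nitrogen path and that of the nitro-bearing carbon at substituted nitrogen path lie 0.7 kcal/mol apart, which counts as about the same. Set side by side, the nitro-bearing carbon at terminal nitrogen path and the nitro-bearing carbon at substituted nitrogen path lie too close to name a winner.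

What distinguishes the two transition states? Take their position along the path: the transition state is early in both paths, and the mean share of their change in bond order that the two forming bonds have made at the transition state of the nitro-bearing carbon at substituted nitrogen path, 38%, and that at the transition state of the nitro-bearing carbon at terminal nitrogen path, 36%, are about the same. Next comes the balance between the two new bonds within each ring: the synchronicity at the transition state of the nitro-bearing carbon at substituted nitrogen path, 0.81, is smaller than that at the transition state of the nitro-bearing carbon at terminal nitrogen path, 0.98, and N7-C4 and N5-C9 are about equally far along at the transition state of the nitro-bearing carbon at terminal nitrogen path.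

The two products place the nitro group on different neighbours of the ring nitrogens, and their energies can now be compared: the reaction energy in electronic energy between the separate, relaxed molecules of the two sides at ωB97M-V/def2-TZVP//B3LYP-D3(BJ)/def2-SVP in the gas phase on the nitro-bearing carbon at substituted nitrogen path, -33.8 kcal/mol, is lower than that on the nitro-bearing carbon at terminal nitrogen path, -28.3 kcal/mol. Another pair of barriers stands beside these: the barrier in electronic energy above the separated molecules at B3LYP-D3(BJ)/def2-SVP in the gas phase on the nitro-bearing carbon at substituted nitrogen path, 12.7 kcal/mol, and that on the nitro-bearing carbon at terminal nitrogen path, 12.8 kcal/mol, are about the same.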